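`C[C@]1([Si](C)(C)C)C[C@H:2]2[CH:1]=[N:3][C@@H:9]1[N:8]=[N:4]2`

The skeleton as drawn is bicyclic. C2 and C9 are its two bridgeheads, and three bridges of two atoms each join them: N4 and N8, then C1 and N3, then a methylene group and a quaternary carbon. That quaternary carbon bears a methyl group and a trimethylsilyl group, and it is bonded directly to C9. C2 is linked to it only through the methylene group, so the two bridgeheads have different neighbours. Each bridgehead carries one hydrogen and one nitrogen of the nitrogen-nitrogen double bond: N4 on C2, N8 on C9.

The step reads `C[C@]1([Si](C)(C)C)C[C@H:2]2[CH:1]=[N:3][C@@H:9]1[N:8]=[N:4]2>>C[C@]1([Si](C)(C)C)C[CH:2]=[CH:1][N:3]=[CH:9]1.[N:4]#[N:8]`. As drawn, from left to right, this step is a retro-Diels-Alder loss of dinitrogen from the bicyclic adduct of an azine and an alkene.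

Two bonds break, C2-N4 and N8-C9, and N4 and N8 leave as dinitrogen. The organic product keeps a six-membered ring, with the quaternary carbon and its two groups in place. In that ring, C2-C1 rises to a double bond, C9-N3 rises to a double bond and N3-C1 drops to a single bond; outside it, N4-N8 rises to a triple bond.

How high is the barrier to this loss? From which point is it counted, and how far does the number move with the level of theory or with the surrounding medium?

For the numbers that now come, the level is ωB97M-V/def2-TZVP//B3LYP-D3(BJ)/def2-SVP in the gas phase and the energies are given in electronic energy, unless something else is named; a barrier is counted from the reactant at its lowest located minimum. On that footing, the calculation finds a barrier of 10.0 kcal/mol in electronic energy above the reactant at its lowest located minimum at ωB97M-V/def2-TZVP//B3LYP-D3(BJ)/def2-SVP in the gas phase. The path has a minimum of its own at its reactant end. The step has a barrier of 10.0 kcal/mol in electronic energy above the minimum at the reactant end of the path at ωB97M-V/def2-TZVP//B3LYP-D3(BJ)/def2-SVP in the gas phase.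

What happens when the geometries stay as they are and the energy is taken at other levels? On the geometries optimised at B3LYP-D3(BJ)/def2-SVP, the saddle point's and those of the minima on both sides, the barrier in electronic energy above the reactant at its lowest located minimum in the gas phase comes to 6.9 kcal/mol at B3LYP-D3(BJ)/def2-SVP, 6.7 kcal/mol at B3LYP-D3(BJ)/6-31G(d), 10.3 kcal/mol at PBE0-D3(BJ)/def2-SVP and 10.0 kcal/mol at ωB97M-V/def2-TZVP. Two of these levels can be held against the level of the geometries. On the one hand, going from B3LYP-D3(BJ)/def2-SVP to B3LYP-D3(BJ)/6-31G(d)//B3LYP-D3(BJ)/def2-SVP, in electronic energy in the gas phase, moves the barrier, counted from the reactant at its lowest located minimum, by 0.2 kcal/mol, which counts as about the same. On the other, going from B3LYP-D3(BJ)/def2-SVP to PBE0-D3(BJ)/def2-SVP//B3LYP-D3(BJ)/def2-SVP, in electronic energy in the gas phase, raises the barrier, counted from the reactant at its lowest located minimum, by 3.4 kcal/mol.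

The last variation surrounds the molecule with a continuum, in four settings. With one solvent, going from the gas phase to a conductor-like polarizable continuum model of acetonitrile at B3LYP-D3(BJ)/def2-SVP, in electronic energy, raises the barrier, counted from the reactant at its lowest located minimum, by 1.7 kcal/mol, and with its second model, going from the gas phase to the SMD (solvation model based on density) continuum model of acetonitrile at B3LYP-D3(BJ)/def2-SVP, in electronic energy, raises the barrier, counted from the reactant at its lowest located minimum, by 2.2 kcal/mol. With the other solvent, going from the gas phase to a conductor-like polarizable continuum model of toluene at B3LYP-D3(BJ)/def2-SVP, in electronic energy, moves the barrier, counted from the reactant at its lowest located minimum, by 0.9 kcal/mol, which counts as about the same, and with its second model, going from the gas phase to the SMD (solvation model based on density) continuum model of toluene at B3LYP-D3(BJ)/def2-SVP, in electronic energy, raises the barrier, counted from the reactant at its lowest located minimum, by 1.2 kcal/mol.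

That leaves the end of the path, with the ring and dinitrogen formed. The step has a -36.6 kcal/mol reaction energy in electronic energy between the minima at the two ends of the path at ωB97M-V/def2-TZVP//B3LYP-D3(BJ)/def2-SVP in the gas phase. The path shows a -34.4 kcal/mol reaction energy in electronic energy between the minima at the two ends of the path at B3LYP-D3(BJ)/def2-SVP in the gas phase.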